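For `CC(C)[C@@H]1[C@@H](C)[C@H:1]2[C:7](=O)[O:6][C@@H:8]1[CH:4]=[CH:2]2>>O=[C:7]=[O:6].CC(C)[C@@H]1[C@@H](C)[CH:1]=[CH:2][CH:4]=[CH:8]1`, in which C1-C7 and C8-O6 have to break and no new link between atoms has to be made, how high is the barrier?

As drawn, from left to right, this step is a retro-Diels-Alder loss of carbon dioxide from the bicyclic adduct of a 2-pyrone and an alkene.

The reactant is a bicyclic lactone with three two-atom bridges between the bridgehead carbons C1 and C8. One bridge is the lactone unit: C7 carries the carbonyl oxygen and is bonded to C1, and the ring oxygen O6 is bonded to C8. Another bridge is the double bond between C2 and C4, with C2 bonded to C1 and C4 bonded to C8. The remaining bridge is a saturated pair of carbons: the one on C1 bears a methyl group, and the one on C8 bears an isopropyl group. C1, C2, C4 and C8 each carry one hydrogen. The lactone bridge becomes carbon dioxide, in which O6-C7 rises to a double bond. In the six-membered carbocycle, C1-C2 and C4-C8 each rise to a double bond, and C2-C4 drops to a single bond. The new product ring is a conjugated cyclohexadiene, with C1 and C8 now alkene carbons.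

One level throughout, B3LYP-D3(BJ)/def2-SVP, geometries and harmonic frequencies included; 298.15 K, an ideal gas at 1 atm; in this class one molecule passes through the saddle point; each barrier is taken from the reactant at its lowest located minimum.

To the electronic barrier are added the changes in zero-point energy and thermal enthalpy and the entropy term, which is minus the temperature times the change in entropy.

A correction of -3.3 kcal/mol leads from this step's barrier of 31.8 kcal/mol in electronic energy to 28.5 kcal/mol in free energy.

By itself the entropy term is -1.1 kcal/mol: on one molecule's way to the saddle point, translation and nearly all rotation stay as they were.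

244 of this class's steps give a median correction of -3.0 kcal/mol; their middle four fifths span -3.5 kcal/mol to -2.6 kcal/mol; the step told here lies inside that range.

The rule to carry over: electronic barrier less 3.0 kcal/mol gives the barrier in free energy, within 0.5 kcal/mol for at least four in five counted steps.

For this step the median correction gives 28.8 kcal/mol, the computed barrier 28.5 kcal/mol: a gap of 0.3 kcal/mol, inside the margin. B3LYP-D3(BJ)/def2-SVP puts this step's electronic barrier too low: on the same geometries ωB97M-V/def2-TZVP gives 39.1 kcal/mol.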